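`Br[C:9]([CH:5]=[CH2:8])=[CH2:3].C[C:6]1=[CH:7]CCC1=O`

The question is what exchanging the group on C6 does to the barrier and the transition state of this ring-forming reaction.

The single change is that group: a methyl group in `CC1=CCCC1=O` and a methoxy group in `COC1=CCCC1=O`, each meeting the same diene, `C=CC(=C)Br`. The methyl member is drawn as `Br[C:9]([CH:5]=[CH2:8])=[CH2:3].C[C:6]1=[CH:7]CCC1=O>>C[C@@:6]12C(=O)CC[C@@H:7]1[CH2:8][CH:5]=[C:9](Br)[CH2:3]2`, and the methoxy member as `Br[C:9]([CH:5]=[CH2:8])=[CH2:3].CO[C:6]1=[CH:7]CCC1=O>>CO[C@:6]12C(=O)CC[C@H:7]1[CH2:8][CH:5]=[C:9](Br)[CH2:3]2`. Two bonds form in the same step, C8-C7 and C3-C6. The changed group stands directly on a reacting atom: C6 takes the new bond to C3, and its neighbour C7 takes the new bond to C8. In the product, C5-C9 rises to a double bond, while C8-C5, C9-C3 and C7-C6 each drop to a single bond.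

What happens to the barrier? How long is each forming bond at the transition state, how evenly do the two change, and where does the step end?

What follows is electronic energy at ωB97M-V/def2-TZVP on geometries from B3LYP-D3(BJ)/def2-SVP in the gas phase, with each barrier counted from the separated molecules, wherever nothing else is named. Each member's transition state is the exo one; the endo paths are not compared here. In the calculation, going from the methyl member to the methoxy member lowers the barrier in electronic energy above the separated molecules at ωB97M-V/def2-TZVP//B3LYP-D3(BJ)/def2-SVP in the gas phase by 1.9 kcal/mol, from 22.3 kcal/mol to 20.4 kcal/mol.

Now the transition states, bond by bond. The bond orders are of Wiberg's kind, in the IAO basis, at B3LYP-D3(BJ)/def2-SVP. C3-C6 ends on the carbon that carries the group. For this bond, C3-C6 at the transition state of the methyl member, 2.39 Å, is shorter than that bond at the transition state of the methoxy member, 2.73 Å. Then comes C8-C7, one atom along from the group, where C8-C7 at the transition state of the methoxy member, 1.99 Å, is shorter than that bond at the transition state of the methyl member, 2.14 Å. Inside each structure, C8-C7 at the transition state of the methyl member, 2.14 Å, is shorter than C3-C6, 2.39 Å, and C3-C6 at the transition state of the methoxy member, 2.73 Å, is longer than C8-C7, 1.99 Å. As for progress in the methoxy member, at the transition state of the methoxy member, C8-C7 is further along than C3-C6.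

How evenly do the two bonds change? The synchronicity at the transition state of the methoxy member, 0.48, is smaller than that at the transition state of the methyl member, 0.82. And how far has the pair come overall? The mean share of their change in bond order that the two forming bonds have made at the transition state of the methyl member, 36%, and that at the transition state of the methoxy member, 34%, are about the same, and the transition state is early in both members.

Where does the step end? By the computed energies, the reaction energy in electronic energy between the separate, relaxed molecules of the two sides at ωB97M-V/def2-TZVP//B3LYP-D3(BJ)/def2-SVP in the gas phase for the methyl member, -41.3 kcal/mol, and that for the methoxy member, -40.7 kcal/mol, are about the same. At the level of the geometries, the barrier in electronic energy above the separated molecules at B3LYP-D3(BJ)/def2-SVP in the gas phase for the methyl member, 15.7 kcal/mol, is higher than that for the methoxy member, 11.5 kcal/mol.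

Which C3-C6 distance goes with which barrier in this pair?

In this pair the lower barrier in electronic energy above the separated molecules at ωB97M-V/def2-TZVP//B3LYP-D3(BJ)/def2-SVP in the gas phase goes with the longer C3-C6 distance at the transition state.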